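How far along its path does the saddle point of this step lie, and does the step go with the others of its class?

Let us start at the reactant end of the path, where every bond is still as drawn in the two separate structures, and write the whole step down: `CC[CH:4]=[C:5]=O.BrC=[C:9]=[O:7]>>CC[C@@H:4]1[C:5](=O)[O:7]/[C:9]1=C\Br`. The step drawn here, read from left to right, is a [2+2] cycloaddition of two ketenes to a 4-alkylidene beta-lactone (the diketene type).

Take the two molecules one at a time. On the left stands ethylketene, `CC[CH:4]=[C:5]=O`. Its C4 and C5 are joined by a double bond, and C5 carries a further double bond to its oxygen. C4 is the substituted end: it bears an ethyl group and one hydrogen. C5 bears nothing except C4 and that oxygen. The partner is bromoketene, `[O:7]=[C:9]=CBr`. Its central carbon is C9, which holds O7 by a double bond on one side and an unlabelled carbon by a double bond on the other. That unlabelled carbon bears the bromine and one hydrogen, so the bromine stands next to the reacting atom C9 and not on it. O7 bears nothing except C9.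

Now the changes. Two bonds form. C4, the ethyl-bearing carbon of ethylketene, joins C9, the central carbon of bromoketene: C4-C9 is a new carbon-carbon bond. O7, the oxygen of bromoketene, joins C5, the central carbon of ethylketene: C5-O7 is a new carbon-oxygen bond. Meanwhile C4-C5 drops to a single bond, and C9-O7 drops to a single bond as well.

The product is `CC[C@@H:4]1[C:5](=O)[O:7]/[C:9]1=C\Br`. A ring of four atoms stands in it: C4, C5, O7 and C9, with O7 as its one oxygen. C5 keeps the oxygen it brought, still doubly bonded, so C5 and O7 make up an ester group inside the ring. C9 keeps its double bond to the bromine-bearing carbon, and that carbon stands outside the ring as an alkene end with its bromine and hydrogen. C4 keeps its ethyl group and its hydrogen and ends as a stereocentre, bonded to both C5 and C9.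

Counted from the complex of the two partners, the energies are electronic, at B3LYP-D3(BJ)/def2-SVP in the gas phase; how far a bond has come is measured by the share made of its change in Wiberg bond order from end to end of the path. 15.5 kcal/mol is the barrier, -30.4 kcal/mol the reaction energy. The saddle point has C4-C9 at 1.67 Å (bond order 0.68) and C5-O7 at 2.44 Å (bond order 0.13). There the two forming bonds have come 41% of their way on the mean; in its class, 251 steps computed alike, the median is 33% and eight of ten lie between 26% and 44%: this step lies inside that span. Halved at the median of their reaction energies, -30.8 kcal/mol, these steps show a median of 28% at the saddle points of the more downhill half and of 39% in the other half: in this class the bonds have come less far at the saddle points of the more downhill steps; this step is of the less downhill half. The 87 classes computed alike, cut in three by their median reaction energies: in the most downhill third (-107.9 kcal/mol to -31.5 kcal/mol) the classes' saddle points lie at a median of 27%, in the middle third at 39%, in the third at the uphill end (-9.5 kcal/mol to +39.7 kcal/mol) at 51%; this step's class, at -30.8 kcal/mol, is of the middle third; for related steps textbooks know this direction, the more downhill the earlier the saddle point, as the Hammond postulate. In 97 of every 100 steps of this step's class the bond that stands in C4-C9's place is further along at the saddle point than the one in C5-O7's, in 0 the other way round; in 3 the two are level or no call can be made; in this step C4-C9 is the further along. Within 11 points of the median of this step's class: there lie eight of ten or more of its steps, and so much a next step of the class has to allow for; less far the more downhill that next step is.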